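`[CH:2]#[N+:1][O-:7].CS[CH:6]=[CH2:3]>>CS[C@H:6]1[CH:2]=[N:1][O:7][CH2:3]1`

`O=[N+]([O-])c1ccc([C:2]#[N+:1][O-:7])cc1.CS[CH:6]=[CH2:3]>>CS[C@@H:6]1[C:2](c2ccc([N+](=O)[O-])cc2)=[N:1][O:7][CH2:3]1`

The two reactions drawn here belong to one class: read from left to right, each is a 1,3-dipolar cycloaddition of a nitrile oxide to an alkene.

One swap separates the two drawings: C2 carries a hydrogen in the hydrogen member and a 4-nitrophenyl group in the 4-nitrophenyl member. That group is attached to C2 through a ring carbon, and its nitro group stands on the ring carbon para to that attachment. C2 is one of the four atoms that take up a new bond, so the changed group stands directly on a reacting atom.

The rest of the drawing is shared. The nitrile oxide is a three-atom chain: C2 is triple-bonded to N1, O7 is attached to N1, and the formal charges are plus on N1 and minus on O7. The alkene partner in both reactions is methyl vinyl sulfide. Its double bond is C6-C3, where C3 is a methylene end and C6 carries one hydrogen and the sulfur of a methylsulfanyl group.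

Two bonds form in each reaction: C2-C6 joins the nitrile oxide carbon to the sulfur-bearing alkene carbon, and O7-C3 joins the oxygen to the methylene end. No bond breaks outright. In the same step, C2-N1 drops to a double bond and C6-C3 drops to a single bond.

Each product is a neutral five-membered ring, an isoxazoline, with the ring sequence O7, N1, C2, C6, C3. The methylsulfanyl group stays on C6, now a stereocentre, and the changed group stays on C2.

No lower barrier is named where the two lie within 1.0 kcal/mol; a barrier means, for both members, the height above the separated molecules; every barrier below is computed at B3LYP-D3(BJ)/def2-SVP in the gas phase; both kinds of energy are computed on one set of geometries, optimised at B3LYP-D3(BJ)/def2-SVP, with the harmonic frequencies from there; a free energy here means 298.15 K and an ideal gas at 1 atm for every molecule; from two separated molecules a barrier in free energy also counts the free motion that is lost when the two move as one at the saddle point, which the electronic energy leaves out.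

For the hydrogen member the barrier in electronic energy is 13.4 kcal/mol, for the 4-nitrophenyl member it is 10.8 kcal/mol: the two lie 2.6 kcal/mol apart, and the 4-nitrophenyl member has the lower barrier.

In free energy the calculation gives 25.4 kcal/mol for the hydrogen member and 23.1 kcal/mol for the 4-nitrophenyl member: the two lie 2.3 kcal/mol apart, and the 4-nitrophenyl member has the lower barrier.

Between electronic energy and free energy the two barriers move by +12.0 kcal/mol (the hydrogen member) and +12.3 kcal/mol (the 4-nitrophenyl member); taken as the 4-nitrophenyl member's barrier less the hydrogen member's, the gap is -2.6 kcal/mol in electronic energy and -2.3 kcal/mol in free energy, a move of 0.3 kcal/mol.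

With 781 pairs of 884 reactions of this class counted, the median size of a barrier's move is 13.0 kcal/mol, that of a gap's move 0.4 kcal/mol; 0.8 kcal/mol or less is the move of eight gaps in ten; counted over the 445 pairs whose gap is called in electronic energy: the same order in free energy in 367, the other order in none, too close to call in 78; this pair is one of those counted.

If a further pair of this class is in question, the gap in free energy is usually found within 0.8 kcal/mol of the gap in electronic energy; the barriers themselves move at least twice as far: 13.0 kcal/mol in the median against 0.4 kcal/mol; how true the harmonic treatment is lies outside these numbers.

Worked on this pair: a move of 0.3 kcal/mol, within the allowance of 0.8 kcal/mol; and the order stands: the lower barrier is the 4-nitrophenyl member's in electronic energy and in free energy.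

How often such an estimate holds was counted on some computed cases of the class; for further cases it may hold less often.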